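In `C[N@@H+:6](CC#N)[BH3-:5]`, N6 carries H6, a methyl group and a cyanomethyl group, and its neighbour B5 carries H5 and two further hydrogens; as drawn, N6 bears the formal positive charge and B5 the formal negative one. The partner `C/[CH:9]=[N:8]/C` has a double bond between C9 and N8, with a methyl group on each of these two atoms and one hydrogen on C9. The whole step is drawn as `C[N@@H+:6](CC#N)[BH3-:5].C/[CH:9]=[N:8]/C>>C[N:6](CC#N)[BH2:5].C[CH2:9][NH:8]C`. As drawn, from left to right, this step is a transfer of two hydrogens from an amine borane to an imine. Two bonds form, H5-C9 and H6-N8, and two break, B5-H5 and H6-N6. C9-N8 drops to a single bond. The drawing names the bonds that change, and it leaves the energies open. How high does the saddle point stand above the separated molecules? What is the energy of the whole step? How far does each number differ from level to level?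

The saddle point and the minima on both sides were optimised at B3LYP-D3(BJ)/def2-SVP in the gas phase; each other level here is a single point on those geometries. For the energies, unless the sentence names something else, read every energy as electronic energy at B3LYP-D3(BJ)/def2-SVP in the gas phase and every barrier as measured from the separated molecules. The calculation arrives at a barrier that comes to 5.6 kcal/mol in electronic energy above the separated molecules at B3LYP-D3(BJ)/def2-SVP in the gas phase. For the whole step, it finds a reaction energy of -25.7 kcal/mol in electronic energy between the separate, relaxed molecules of the two sides at B3LYP-D3(BJ)/def2-SVP in the gas phase.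

The first single point keeps the basis set of the optimisation and yields a barrier that comes to 14.1 kcal/mol in electronic energy above the separated molecules at B3LYP/def2-SVP//B3LYP-D3(BJ)/def2-SVP in the gas phase. Set against B3LYP-D3(BJ)/def2-SVP, B3LYP/def2-SVP//B3LYP-D3(BJ)/def2-SVP raises the barrier, counted from the separated molecules, by 8.5 kcal/mol; both barriers are in electronic energy in the gas phase. The two sides of the step stand at a reaction energy of -26.5 kcal/mol in electronic energy between the separate, relaxed molecules of the two sides at B3LYP/def2-SVP//B3LYP-D3(BJ)/def2-SVP in the gas phase.

A second basis set comes next, and with it a barrier that comes to 16.8 kcal/mol in electronic energy above the separated molecules at B3LYP/6-31G(d)//B3LYP-D3(BJ)/def2-SVP in the gas phase. Set against B3LYP-D3(BJ)/def2-SVP, B3LYP/6-31G(d)//B3LYP-D3(BJ)/def2-SVP raises the barrier, counted from the separated molecules, by 11.2 kcal/mol; both barriers are in electronic energy in the gas phase. Its counterpart for the whole step is a reaction energy of -25.2 kcal/mol in electronic energy between the separate, relaxed molecules of the two sides at B3LYP/6-31G(d)//B3LYP-D3(BJ)/def2-SVP in the gas phase.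

A different functional enters with a barrier that comes to 12.0 kcal/mol in electronic energy above the separated molecules at M06-2X/6-311+G(d,p)//B3LYP-D3(BJ)/def2-SVP in the gas phase. Set against B3LYP-D3(BJ)/def2-SVP, M06-2X/6-311+G(d,p)//B3LYP-D3(BJ)/def2-SVP raises the barrier, counted from the separated molecules, by 6.4 kcal/mol; both barriers are in electronic energy in the gas phase. The whole step here comes out as a reaction energy of -26.3 kcal/mol in electronic energy between the separate, relaxed molecules of the two sides at M06-2X/6-311+G(d,p)//B3LYP-D3(BJ)/def2-SVP in the gas phase.

One further functional appears with two basis sets, and the first of these is the one just used. The calculation then has a barrier that comes to 11.4 kcal/mol in electronic energy above the separated molecules at ωB97X-D/6-311+G(d,p)//B3LYP-D3(BJ)/def2-SVP in the gas phase. Set against B3LYP-D3(BJ)/def2-SVP, ωB97X-D/6-311+G(d,p)//B3LYP-D3(BJ)/def2-SVP raises the barrier, counted from the separated molecules, by 5.8 kcal/mol; both barriers are in electronic energy in the gas phase. The two sides stand at a reaction energy of -26.4 kcal/mol in electronic energy between the separate, relaxed molecules of the two sides at ωB97X-D/6-311+G(d,p)//B3LYP-D3(BJ)/def2-SVP in the gas phase.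

The other basis set closes the series with a barrier that comes to 12.5 kcal/mol in electronic energy above the separated molecules at ωB97X-D/def2-TZVP//B3LYP-D3(BJ)/def2-SVP in the gas phase. Set against B3LYP-D3(BJ)/def2-SVP, ωB97X-D/def2-TZVP//B3LYP-D3(BJ)/def2-SVP raises the barrier, counted from the separated molecules, by 6.9 kcal/mol; both barriers are in electronic energy in the gas phase. For the whole step, the result on those geometries is a reaction energy of -25.8 kcal/mol in electronic energy between the separate, relaxed molecules of the two sides at ωB97X-D/def2-TZVP//B3LYP-D3(BJ)/def2-SVP in the gas phase.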